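`C=C[N:2]=[N+:6]=[N-:1].FC(F)(F)C[C:8]#[CH:9]>>C=C[n:2]1[n:6][n:1][cH:9][c:8]1CC(F)(F)F`

`C=C[N:2]=[N+:6]=[N-:1].CCOC[C:8]#[CH:9]>>C=C[n:2]1[n:6][n:1][cH:9][c:8]1COCC`

The two reactions drawn here belong to one class: read from left to right, each is a 1,3-dipolar cycloaddition of an azide to an alkyne.

Both reactions start from the same azide, a chain of N2, N6 and N1 with a vinyl group on N2 and N1 at its free end. Each alkyne partner is terminal: C9 bears hydrogen, and C8, joined to C9 by the triple bond, bears a methylene carbon. In both reactions two new bonds form, N2-C8 and N1-C9. The azide's two ends thereby join the two alkyne carbons, N2 on the substituted carbon and N1 on the hydrogen-bearing one. No bond is drawn as breaking; N6-N1 and C8-C9 stay in place as ring bonds. The one group that is changed stands on the methylene carbon: a trifluoromethyl group in the trifluoromethyl member, and an ethoxy group, bound through its oxygen, in the ethoxy member. That group sits further off from the reacting atoms, with the methylene carbon between it and C8. Each product holds a five-membered ring of three nitrogen atoms and two carbon atoms, a triazole, with the vinyl group on one ring nitrogen and the methylene carbon, bearing its group, on the neighbouring ring carbon.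

The barriers are told in electronic energy, in the gas phase; both members' barriers are counted from the separated molecules; each structure is the one optimised at B3LYP-D3(BJ)/def2-SVP, whatever the level of its energy; a gap is called only where it is larger than 1.0 kcal/mol.

At M06-2X/def2-TZVP one finds a barrier of 22.7 kcal/mol for the trifluoromethyl member and of 19.8 kcal/mol for the ethoxy member; between the two lies a gap of 2.9 kcal/mol, the ethoxy member being the lower.

At ωB97M-V/def2-TZVP the barrier is 20.2 kcal/mol for the trifluoromethyl member and 17.4 kcal/mol for the ethoxy member; the gap is 2.8 kcal/mol, and the lower barrier is the ethoxy member's.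

The barriers move by -2.5 kcal/mol for the trifluoromethyl member and by -2.4 kcal/mol for the ethoxy member between M06-2X/def2-TZVP and ωB97M-V/def2-TZVP; with its sign, as the ethoxy member's barrier less the trifluoromethyl member's, the gap reads -2.9 kcal/mol and then -2.8 kcal/mol: a move of 0.1 kcal/mol.

With 420 pairs of 327 reactions of this class counted, the same change of level moves a barrier by 2.6 kcal/mol in the median and a pair's gap by 0.1 kcal/mol, sizes without sign; eight of ten gaps move by 0.3 kcal/mol or less; where the gap is called at M06-2X/def2-TZVP, in 229 pairs, the order holds at ωB97M-V/def2-TZVP in 217, turns in none and is too close to call in 12; this pair is among those counted.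

When a further pair of the class is taken up, take the gap at M06-2X/def2-TZVP as the estimate of the gap at ωB97M-V/def2-TZVP, usually to within 0.3 kcal/mol; against a gap's 0.1 kcal/mol, a barrier's own median move is 2.6 kcal/mol: twice as much or more; the 0.3 kcal/mol comes from the spread of the gaps' moves and holds nothing of the error of either level.

Here the gap moves by 0.1 kcal/mol and so lies within the 0.3 kcal/mol that eight of ten keep; the ethoxy member has the lower barrier at M06-2X/def2-TZVP and at ωB97M-V/def2-TZVP alike: the order holds.

How often such an estimate holds was counted on some computed cases of the class; for further cases it may hold less often.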